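`C[C:5](C)(/[CH:4]=[CH:2]/Cl)[O:8][C:1]#[N:9]`

On C5 of the reactant sit two methyl groups and the oxygen O8 of the cyanate group, while C4 carries a hydrogen and C2, at the far end of the alkene, carries a chlorine. The step as drawn is `C[C:5](C)(/[CH:4]=[CH:2]/Cl)[O:8][C:1]#[N:9]>>C[C:5](C)=[CH:4][C@H:2](Cl)[N:9]=[C:1]=[O:8]`. In the product, C2 holds both the chlorine and N9 of the isocyanate group, and C5 has become an alkene carbon that keeps its two methyl groups. The step drawn here, read from left to right, is a [3,3]-sigmatropic rearrangement of an allylic cyanate or thiocyanate to an isocyanate or isothiocyanate. N9-C2 forms and O8-C5 breaks, while C4-C2 drops to a single bond, C1-N9 drops from a triple to a double bond, and C5-C4 and C1-O8 each rise to a double bond. The reacting atoms form a ring of six atoms at the transition state.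

The forecaster reasoned that the tertiary bond at C5 would loosen readily. The forecaster concluded that the step would go readily. The forecaster judged the cyanate to be a high-energy isomer of the isocyanate. A further gain should come from the trisubstituted alkene of the product, partly offset by lost vinyl chloride conjugation.

Numbers need a common footing. The level is ωB97M-V/def2-TZVP//B3LYP-D3(BJ)/def2-SVP in the gas phase, the energies are given in electronic energy and a barrier is counted from the reactant at its lowest located minimum, unless something else is named. How high does the path climb? The bare electronic energy gives a 17.3 kcal/mol barrier in electronic energy above the reactant at its lowest located minimum at ωB97M-V/def2-TZVP//B3LYP-D3(BJ)/def2-SVP in the gas phase. The blind forecast of 17.0 kcal/mol for the barrier in electronic energy above the reactant at its lowest located minimum at ωB97M-V/def2-TZVP//B3LYP-D3(BJ)/def2-SVP in the gas phase came out 0.3 kcal/mol too low, which counts as a hit.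

The kinds of energy can now be taken in turn. Zero-point motion brings a 16.2 kcal/mol barrier in electronic energy with zero-point energy above the reactant at its lowest located minimum at ωB97M-V/def2-TZVP//B3LYP-D3(BJ)/def2-SVP in the gas phase. The enthalpy of activation is the enthalpy of the transition state minus that of the reactant. Its value is a 16.0 kcal/mol barrier in enthalpy above the reactant at its lowest located minimum at ωB97M-V/def2-TZVP//B3LYP-D3(BJ)/def2-SVP in the gas phase. The harmonic treatment then yields a 16.8 kcal/mol barrier in free energy (harmonic, 1 atm) above the reactant at its lowest located minimum at ωB97M-V/def2-TZVP//B3LYP-D3(BJ)/def2-SVP in the gas phase. The barrier, counted from the reactant at its lowest located minimum, moves by 0.5 kcal/mol when free energy (harmonic, 1 atm) takes the place of electronic energy at B3LYP-D3(BJ)/def2-SVP in the gas phase: the two values count as about the same. With the low modes treated differently, the calculation has a 16.4 kcal/mol barrier in free energy (low modes after Grimme, 1 atm) above the reactant at its lowest located minimum at ωB97M-V/def2-TZVP//B3LYP-D3(BJ)/def2-SVP in the gas phase. The barrier, counted from the reactant at its lowest located minimum, moves by 0.9 kcal/mol when free energy (low modes after Grimme, 1 atm) takes the place of electronic energy at B3LYP-D3(BJ)/def2-SVP in the gas phase: the two values count as about the same. A change of standard state comes last among the kinds, and there the harmonic treatment has a 16.8 kcal/mol barrier in free energy (harmonic, 1 M) above the reactant at its lowest located minimum at ωB97M-V/def2-TZVP//B3LYP-D3(BJ)/def2-SVP in the gas phase. The corresponding Grimme treatment has a 16.4 kcal/mol barrier in free energy (low modes after Grimme, 1 M) above the reactant at its lowest located minimum at ωB97M-V/def2-TZVP//B3LYP-D3(BJ)/def2-SVP in the gas phase.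

From where is the climb counted? This step starts from one molecule, and the end of its path is a starting point of its own, which brings a 17.3 kcal/mol barrier in electronic energy above the minimum at the reactant end of the path at ωB97M-V/def2-TZVP//B3LYP-D3(BJ)/def2-SVP in the gas phase.

Where does the step lead? The path ends with a reaction energy of -23.8 kcal/mol in electronic energy between the minima at the two ends of the path at ωB97M-V/def2-TZVP//B3LYP-D3(BJ)/def2-SVP in the gas phase. The two species show a reaction energy of -23.8 kcal/mol in electronic energy between the reactant and the product, each at its lowest located minimum at ωB97M-V/def2-TZVP//B3LYP-D3(BJ)/def2-SVP in the gas phase. The other functional has a reaction energy of -29.6 kcal/mol in electronic energy between the minima at the two ends of the path at B3LYP-D3(BJ)/def2-SVP in the gas phase. The blind forecast of -22.0 kcal/mol for the reaction energy in electronic energy between the reactant and the product, each at its lowest located minimum at ωB97M-V/def2-TZVP//B3LYP-D3(BJ)/def2-SVP in the gas phase came out 1.8 kcal/mol too high, which counts as a hit.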